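Before trusting any account of this step, look at what is drawn: `[C@@H]1(O)[C@H]2C(C)(C)CCC[C@]32C(=O)O[C@@H]1C1[C@]3(O)CC[C@@](C)(C=1)[CH:9]=[CH2:4].[C:2](C1CCCCC1)#[N+:6][O-:3]>>C1CCC(C)([C@@H]2[C@H]([C@@H]3OC([C@@]21[C@@]1(O)CC[C@](C)([C@H:9]2[CH2:4][C:2](C4CCCCC4)=[N:6][O:3]2)C=C13)=O)O)C`. C4 is a methylene end with no substituent. C9 carries one hydrogen and is bonded to a ring carbon that also bears a methyl group. Next to that ring carbon stands a second carbon-carbon double bond, drawn unchanged in the product. On the other partner, C2 bears the cyclohexyl ring and is triply bonded to N6, which carries a positive formal charge; O3 on N6 carries a negative one.

What has to change? C4-C2 forms and C9-O3 forms. C4-C9 turns into a single bond, and C2-N6 is drawn triple on the left and double on the right. The product holds a new five-membered ring with one oxygen and one nitrogen as neighbours. The drawing shows a cycloaddition of a nitrile oxide to a terminal alkene. The source of geometries and energies is OrbMol v2, which is a neural network potential. The potential was built to copy ωB97M-V with def2-TZVPD. A small network taught on related steps at the potential's target DFT level corrected geometries and energies alike.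

The drawing is silent on the rest. How long are the two new bonds at the saddle point, and is one of them shorter? The computed structure has lengths of 2.20 Å for C4-C2 and 2.29 Å for C9-O3 at the transition state. Set beside these, the new ring shows a C4-C2 separation of 1.51 Å in the path's last minimum and C9-O3 measuring 1.45 Å at the path's end.

Lengths alone are a weak measure, so what do the electrons say? A word on terms: the charges and the Wiberg bond orders stem from GFN2-xTB. The two new bonds show a C4-C2 bond order of 0.26 at the saddle point and a C9-O3 bond order of 0.17. The same structure has a C4-C9 bond order of 1.70, a C2-N6 bond order of 2.13 and an N6-O3 bond order of 1.31.

Which partner gives electrons? In the calculation, the substrate has given up electron density at the saddle point, and the cyclohexyl nitrile oxide has taken up electron density at the saddle point.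

Now the energies, and first their terms: barriers count from the partners' complex, in gas-phase electronic energy.

How high is the climb? The calculation shows a barrier that comes to 18.2 kcal/mol. And where does the step finish? Its balance is an energy of reaction of -43.7 kcal/mol between the minima at either end. Only one starting arrangement and conformer of the partners was followed. Not drawn is a hydrogen bond at all three points, from a hydroxyl hydrogen to O3.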